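The bonds to make and break can be read off the drawn reaction, `C[C:9](C)=[S+:7][O-:3].CC(=O)c1ccc([C:5]#[CH:2])cc1>>CC(=O)c1ccc([C:5]2=[CH:2][C:9](C)(C)[S:7][O:3]2)cc1`. Two bonds form, C9-C2 and O3-C5, and nothing breaks outright. What gives way is bond order: C9-S7 drops to a single bond and C2-C5 drops to a double bond.

The partner on the left, `C[C:9](C)=[S+:7][O-:3]`, has C9 carrying two methyl groups and double-bonded to S7, and S7 carries O3. As drawn, S7 bears a formal plus charge and O3 a formal minus charge, so the chain C9, S7, O3 has two ends open to new bonds. The partner on the right, `[CH:2]#[C:5]c1ccc(C(C)=O)cc1`, is a terminal alkyne on an aryl ring, with an acetyl group para to it. C2 is the end carbon and carries the one alkyne hydrogen; C5 is the inner carbon and carries the ring. The acetyl group and the aryl ring stand unchanged on both sides of the arrow.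

Joining the ends of the chain to the two alkyne carbons can go two ways, and the drawn product, `CC(=O)c1ccc([C:5]2=[CH:2][C:9](C)(C)[S:7][O:3]2)cc1`, has one of them: C9 goes to C2 and O3 goes to C5. Walk round the product ring and you meet C5, C2, C9, S7 and O3, five atoms, closed by the bond from O3 back to C5. C9 now holds both methyl groups, C2 and S7, and C5 holds the aryl ring, C2 and O3. The product draws no formal charge on S7 or O3. At the saddle point the reacting atoms form a ring of five atoms.

No structure was relaxed in a solvent: each number there rests on single points at the gas-phase geometries and is set against the gas phase; energies are electronic, at B3LYP-D3(BJ)/def2-SVP, the barrier counted from the complex of the two partners; 0.5 kcal/mol or less counts as about the same. For this step the calculation finds a barrier of 20.9 kcal/mol in the gas phase. The conductor-like model raises the barrier by 0.2 kcal/mol in acetonitrile and raises it by 0.1 kcal/mol in toluene: both count as about the same as in the gas phase. C2 keeps its hydrogen on both sides of the arrow. SMD lowers the barrier by 0.2 kcal/mol in acetonitrile and lowers it by 0.2 kcal/mol in toluene: both count as about the same as in the gas phase. The conductor-like model and SMD lie within 0.5 kcal/mol of each other in the barrier, for each solvent. The two methyl groups stay on C9 on both sides of the arrow. The charges are IAO charges. The labelled atoms are C9, S7 and O3 of the left-hand partner and C5 and C2 of the alkyne; at them C9-C2 and O3-C5 form, C9-S7 drops to a single bond and C2-C5 drops to a double bond. Signs aside, the labelled atoms bear 0.28 e less charge at the transition state than at the reactant end of the path. In every 100 steps computed alike whose labelled atoms bear over 0.10 e less charge, signs aside, at the transition state, acetonitrile in the conductor-like model lowers the barrier in 31, raises it in 33 and leaves it about the same in 36: this step belongs to the 36 with about the same barrier; in SMD acetonitrile leaves this step's barrier about the same. This step's gas-phase barrier is better taken from ωB97M-V/def2-TZVP, which on the same geometries gives 28.6 kcal/mol.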